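The forecaster thought of the empty orbital on boron on seeing `CCC/[CH:4]=[CH:8]/[CH2:1][B:5](F)F>>CCC[C@H:4]([CH:8]=[CH2:1])[B:5](F)F`. Let us read that drawing slowly before we go on. On the left, B5 carries two fluorines and is bonded to the methylene end C1 of the chain. C1 is joined to C8, C8 is double bonded to C4, and C4 bears the propyl group. On the right, B5 is bonded to C4, next to the propyl group, and the double bond lies between C8 and C1, at the end of the chain. So B5-C4 forms and B5-C1 breaks, while C1-C8 rises to a double bond and C8-C4 drops to a single bond. The step drawn here, read from left to right, is a 1,3-borotropic shift of an allylboron compound. Boron thus moves between the two ends of a three-carbon unit, and the three carbons stay bonded in the same order.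

What should such a shift look like to someone holding only these drawings? The forecaster pictured B5 reaching across the allyl unit through that orbital, roughly equidistant from C1 and C4. The forecaster reasoned that the fluorine lone pairs would donate into the same orbital and weaken the pull of boron on the migrating carbon. The forecaster argued that this would raise the barrier above that of a boron bearing only carbon groups. The forecaster judged that the step should be slightly uphill, since the product would trade an internal double bond for a terminal one and a primary carbon-boron bond for a secondary one. The forecaster concluded that a nearly symmetric migration of this kind should have a central transition state. Both bonds should stretch beyond a normal carbon-boron single bond, and the forecaster expected the forming B5-C4 to be a little shorter than the breaking B5-C1.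

Now we turn to the calculation, and we take the two bonds at boron one at a time. We begin at the bond that has to go, with B5-C1 measuring 1.57 Å at the reactant end of the path. The optimised saddle point has B5-C1 measuring 1.84 Å at the transition state. The forecast of 2.15 Å for B5-C1 came out 0.31 Å too long.

Now the bond that has to appear, on the carbon bearing the propyl group. The finished molecule has B5-C4 measuring 1.57 Å at the product end of the path. The saddle point, in the calculation, has B5-C4 measuring 1.81 Å at the transition state. The forecast of 2.08 Å for B5-C4 came out 0.27 Å too long.

For the next question we need a yardstick, and here by bond order is meant the Wiberg bond order in the IAO basis, by charge the IAO charge, at B3LYP-D3(BJ)/def2-SVP. So how far has each bond come at the saddle point? Around boron we have a bond order of 0.54 for B5-C4 at the transition state and a bond order of 0.53 for B5-C1. Within the carbon chain the calculation has a bond order of 1.30 for C1-C8 and a bond order of 1.26 for C8-C4. Set against the two ends of the path, B5-C4 has made 57% of its change in bond order, and B5-C1 has made 47% of its change in bond order. On average the two forming and breaking bonds stand at 52% of their change in bond order. The blind forecast that the transition state would be central holds: the saddle point is central.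

That leaves the height of the climb, and we want it for the whole passage of boron from one end of the allyl unit to the other. The path has a single stage. Before we write any energy on the board we fix the convention: energies are given in electronic energy at B3LYP-D3(BJ)/def2-TZVP//B3LYP-D3(BJ)/def2-SVP in the gas phase and a barrier is counted from the minimum at the reactant end of the path, unless something else is named. We put the five levels side by side, ending on the one the convention names. The barrier in electronic energy above the minimum at the reactant end of the path in the gas phase, always with the saddle point and the minima on both sides as optimised at B3LYP-D3(BJ)/def2-SVP, comes to 31.8 kcal/mol at B3LYP-D3(BJ)/def2-SVP, 28.9 kcal/mol at M06-2X/6-311+G(d,p), 28.6 kcal/mol at M06-2X/6-31G(d), 31.3 kcal/mol at ωB97M-V/def2-TZVP and 34.9 kcal/mol at B3LYP-D3(BJ)/def2-TZVP. The blind forecast of 22.0 kcal/mol for the barrier in electronic energy above the minimum at the reactant end of the path at B3LYP-D3(BJ)/def2-TZVP//B3LYP-D3(BJ)/def2-SVP in the gas phase came out 12.9 kcal/mol too low.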